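You start from what the drawing shows on and next to the reacting atoms: `FC(F)(F)c1cccc(-[c:1]2[n:11][n:6][cH:4][n:2][n:3]2)c1.CO[C:9]#[CH:10]>>CO[C:9]1=[CH:10][C@:1]2(c3cccc(C(F)(F)F)c3)[N:11]=[N:6][C@H:4]1[N:2]=[N:3]2`. As drawn, from left to right, this step is a Diels-Alder reaction of an azine with an alkyne. Which molecule is the azine? It is the tetrazine `FC(F)(F)c1cccc(-[c:1]2[n:11][n:6][cH:4][n:2][n:3]2)c1`, a six-membered ring that runs C1, N11, N6, C4, N2, N3. Its two carbons stand opposite each other. C1 carries an aryl ring with a trifluoromethyl group in the meta position, and C4 carries a hydrogen. Each of these carbons has two ring nitrogens as neighbours: N3 and N11 at C1, N2 and N6 at C4. And the alkyne? It is `CO[C:9]#[CH:10]`, with a triple bond between C9 and C10. C9 carries a methoxy group through its oxygen, and C10 carries a hydrogen.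

Which bonds change? Two bonds form: C1-C10 joins the aryl-bearing ring carbon to the hydrogen-bearing alkyne carbon, and C4-C9 joins the hydrogen-bearing ring carbon to the methoxy-bearing alkyne carbon. C10-C9 drops to a double bond. C1-N3, C1-N11, N2-C4 and N6-C4 each drop to a single bond. N3-N2 and N11-N6 each rise to a double bond. What is new in the product, `CO[C:9]1=[CH:10][C@:1]2(c3cccc(C(F)(F)F)c3)[N:11]=[N:6][C@H:4]1[N:2]=[N:3]2`? It is bicyclic: C1 and C4 are bridgeheads linked by three bridges of two atoms each, and each bridgehead now bears four substituents.

Both barriers count from the separated molecules, at B3LYP-D3(BJ)/def2-SVP in the gas phase, with geometries and harmonic frequencies of that level; in this class two molecules meet at the saddle point. The energy that vibrations keep at absolute zero, the zero-point energy, differs between starting point and saddle point: that difference is added to the electronic barrier. On this step a correction of +0.7 kcal/mol links the electronic barrier, 12.7 kcal/mol, to the barrier with zero-point energy, 13.4 kcal/mol. Counted over 182 of the class's steps, the correction has a median of +1.1 kcal/mol; the middle four fifths reach from +0.8 kcal/mol to +1.5 kcal/mol; the step told here lies under that range. Add 1.1 kcal/mol to a further step's electronic barrier to estimate its barrier with zero-point energy; of the class's counted steps at least four in five lay within the margin, 0.4 kcal/mol. This step's own sum, 13.8 kcal/mol, misses the computed 13.4 kcal/mol by 0.4 kcal/mol: inside the margin; the margin is the longer of that range's two sides from the median, so a step beyond the end nearer the median can still lie inside it.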